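Start with what the drawing shows. In `C/C=C\C[C:2](N)=[N+:9]=[CH-:4]` the atom C2 bears an amino group and a methylene group that leads on to a cis-configured propenyl chain. C2 is drawn with a double bond to N9, which carries a formal positive charge. N9 is in turn double-bonded to C4, a terminal carbon with one hydrogen and a formal negative charge. So three atoms stand in a row, C2, N9 and C4, and the two outer ones share no bond.

What has to change to reach `C/C=C\C[C:2]1(N)[CH:4]=[N:9]1`? The bond C2-C4 forms, and C2-N9 drops to a single bond. The formal charges are gone in the product as drawn, and the alkene of the side chain is drawn the same on both sides. At the saddle point the reacting atoms form a ring of three atoms: C2, N9 and C4.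

A sceptic asks next what a barrier for this closure is worth before its conventions are named. For what comes now, energies are given in electronic energy at B3LYP-D3(BJ)/def2-SVP in the gas phase, unless something else is named, and a barrier is counted from the minimum at the reactant end of the path. The saddle point and the minima on both sides of it were optimised at B3LYP-D3(BJ)/def2-SVP; each further level is a single point on those geometries.

How high is the climb, and how does the number look once the level is changed? The calculation finds that the barrier in electronic energy above the minimum at the reactant end of the path in the gas phase, always with the saddle point and the minima on both sides as optimised at B3LYP-D3(BJ)/def2-SVP, comes to 24.9 kcal/mol at B3LYP-D3(BJ)/def2-SVP, 21.8 kcal/mol at M06-2X/def2-TZVP and 18.2 kcal/mol at ωB97M-V/def2-TZVP.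

A barrier says nothing about where the path ends. Does the closed product lie above or below the open reactant? At the geometry's own level the calculation gives a reaction energy of -0.9 kcal/mol in electronic energy between the minima at the two ends of the path at B3LYP-D3(BJ)/def2-SVP in the gas phase. The next level gives a reaction energy of -8.8 kcal/mol in electronic energy between the minima at the two ends of the path at M06-2X/def2-TZVP//B3LYP-D3(BJ)/def2-SVP in the gas phase. The third gives a reaction energy of -8.7 kcal/mol in electronic energy between the minima at the two ends of the path at ωB97M-V/def2-TZVP//B3LYP-D3(BJ)/def2-SVP in the gas phase.

What remains is the size of each step away from the geometry's own level, for this one saddle point. According to the calculation, going from B3LYP-D3(BJ)/def2-SVP to M06-2X/def2-TZVP//B3LYP-D3(BJ)/def2-SVP, in electronic energy in the gas phase, lowers the barrier, counted from the minimum at the reactant end of the path, by 3.1 kcal/mol. For the other level, the calculation finds that going from B3LYP-D3(BJ)/def2-SVP to ωB97M-V/def2-TZVP//B3LYP-D3(BJ)/def2-SVP, in electronic energy in the gas phase, lowers the barrier, counted from the minimum at the reactant end of the path, by 6.7 kcal/mol.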